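Question: for the step `CC[C:4](/[CH:3]=[N:2]/c1cc(F)cc(F)c1)=[N+:1]=[N-:8]>>CC[c:4]1[cH:3][n:2](-c2cc(F)cc(F)c2)[n:8][n:1]1`, which atoms change their bonds, what does the product carry at those atoms, and how high is the barrier of the step?

C4 of the reactant carries an ethyl group and the diazo group, whose central atom N1 bears the formal positive charge and whose terminal atom N8 bears the formal negative charge. Next to C4 stands C3, which carries one hydrogen and is joined by a single bond to C4 and by a double bond to N2, the imine nitrogen. N2 carries a phenyl ring with a fluorine atom at each of its two meta positions. The five atoms N2, C3, C4, N1 and N8 make up an open chain with N2 at one end and N8 at the other.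

The step drawn here, read from left to right, is a ring closure of an alpha-diazoimine to a 1,2,3-triazole.

The new bond is N2-N8, which joins the two ends of that chain. N2-C3 drops to a single bond. C3-C4 rises to a double bond, and C4-N1 drops to a single bond. The product is a five-membered ring of two carbon and three nitrogen atoms, drawn with no formal charges, in which N2 bears the difluorophenyl group, C3 its hydrogen and C4 the ethyl group, while N1 and N8 bear no substituent. Reactant and product are isomers: no atom enters or leaves.

One level throughout, B3LYP-D3(BJ)/def2-SVP, geometries and harmonic frequencies included; 298.15 K, an ideal gas at 1 atm; in this class one molecule passes through the saddle point; each barrier is taken from the minimum at the reactant end of the path. To the electronic barrier are added the changes in zero-point energy and thermal enthalpy and the entropy term, which is minus the temperature times the change in entropy. This step's barrier: 7.2 kcal/mol in electronic energy, 7.9 kcal/mol in free energy; the correction is +0.7 kcal/mol. Taken alone the entropy term amounts to +1.6 kcal/mol; with one molecule, translation is kept and rotation nearly so, and what changes is vibration. Counted over 39 of the class's steps, the correction has a median of +0.8 kcal/mol; the middle four fifths reach from +0.2 kcal/mol to +1.1 kcal/mol; the step told here lies inside that range. With only the electronic barrier of a further step in hand: add 0.8 kcal/mol, keep 0.6 kcal/mol as margin; at least four of five counted steps lay inside. For this step the sum is 8.0 kcal/mol, the computed barrier 7.9 kcal/mol: a gap of 0.1 kcal/mol, inside the margin.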